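The reactant end of the path, before any bond has started to change, is an allylic imidate. The reaction as drawn is `O=[N+]([O-])c1cccc(/[CH:7]=[CH:2]/[CH2:1][O:3][C:9](C(Cl)(Cl)Cl)=[NH:5])c1>>O=[N+]([O-])c1cccc([C@@H:7]([NH:5][C:9](C(Cl)(Cl)Cl)=[O:3])[CH:2]=[CH2:1])c1`. The step drawn here, read from left to right, is a [3,3]-sigmatropic rearrangement of an allylic imidate to an amide (the Overman type).

The allylic chain runs C1, C2, C7. C1 is a methylene end joined to O3, and C2 and C7 are the two carbons of a double bond drawn trans. O3 links this chain to C9, the central carbon of the imidate group. C9 carries O3, a double bond to N5 and a trichloromethyl group. N5 bears one hydrogen and no other substituent. C7 bears one hydrogen and an aryl ring, and that ring has a nitro group in the meta position relative to C7. C2 bears one hydrogen and stands between C1 and C7.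

The reacting atoms are N5, C9, O3, C1, C2 and C7. N5 and C7 are unbonded in the reactant, and the new bond N5-C7 forms between the imidate nitrogen and the aryl-bearing alkene carbon. In the middle of this row of atoms, O3-C1 breaks, and the methylene end is freed from oxygen. The four bonds between them change order. C9-O3 rises to a double bond and N5-C9 drops to a single bond, which turns the imidate group into an amide group. C1-C2 rises to a double bond and C2-C7 drops to a single bond, which moves the alkene one position along the chain. At the saddle point the reacting atoms form a ring of six atoms, a chair.

The product is an isomer of the reactant. C7 now carries four different groups: hydrogen, N5, the aryl ring and C2, the inner carbon of a terminal vinyl group. The structure is drawn as one stereoisomer at that carbon. N5 carries its hydrogen, C7 and C9. C9 carries O3 as its carbonyl oxygen and keeps the trichloromethyl group through the step. The nitro-bearing ring stays on C7, and none of its bonds stands among those that change.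

Counted from the minimum at the reactant end of the path, the energies are electronic, at B3LYP-D3(BJ)/def2-SVP in the gas phase; how far a bond has come is measured by the share made of its change in Wiberg bond order from end to end of the path. The barrier comes to 29.5 kcal/mol, the reaction energy to -12.6 kcal/mol. The saddle point has N5-C7 at 2.23 Å (bond order 0.28) and O3-C1 at 2.04 Å (bond order 0.33). There the two forming and breaking bonds have come 46% of their way on the mean; in its class, 127 steps computed alike, the median is 45% and eight of ten lie between 41% and 47%: this step lies at the upper edge of that span, within a point of its end. These steps split at their median reaction energy, -20.0 kcal/mol: the more downhill half has its saddle points at a median of 44%, the other half at 46%: 2 points apart, the more downhill half the less far along, but step by step the tie is weak (a correlation of +0.46 between reaction energy and progress; under +0.50): in this class the two halves do not part clearly; this step is of the less downhill half. Beside two other classes computed alike, from the most downhill on, each with its median reaction energy and the median of how far the bonds have come at its saddle points: 156 steps of the kind a 1,3-dipolar cycloaddition of an azide to an alkyne: -66.5 kcal/mol, 22%; this step's own class, 127 steps: -20.0 kcal/mol, 45%; 494 steps of the kind a retro-hetero-Diels-Alder loss of carbon dioxide from a 3,6-dihydro-2-pyranone to a diene: -0.4 kcal/mol, 53%. Of every 100 steps of this step's class 0 have the bond in N5-C7's place further along at the saddle point, 94 the one in O3-C1's place, and in 6 the two are level or no call can be made; in this step O3-C1 is the further along. A next step of this step's class has 4 points to allow for around the class's median: eight of ten or more of its steps keep within that.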